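Student: If I know the median barrier of a class of reactions, how far can that one number stand in for a single member of it?

Tutor: How far a median can stand in for one member is a question you can put to a test, and we will do that with one case. Begin with the drawings. The two reactants are `C[CH:6]=[O:5]` and `[H]/[N:9]=[C:4](/C)O`, and the product is `C[CH:6]1[O:5][C:4](C)(O)[NH:9]1`. In the product N9 is bonded to C6 and O5 is bonded to C4, so a ring of four atoms closes: C6, O5, C4 and N9. Read bond by bond, N9-C6 forms and C4-O5 forms. C6-O5 drops to a single bond, and C4-N9 drops to a single bond as well. The reacting atoms form a ring of four atoms at the transition state too.

Now, to what company does this reaction belong?

The class is defined by the bonds that form and change their bond order (N9-C6 and C4-O5 form, and C6-O5 and C4-N9 change their bond order), by two reactant molecules and by the RGD1 data set, computed anew at B3LYP-D3(BJ)/def2-SVP; nothing else is shared by rule. The numbers of the class are counted over the 34 reactions of this class from the RGD1 data set that we have computed anew, each with a path of our own that joins its two ends.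

Before we touch an energy, ask what the saddle point looks like. How long are the two new bonds there? For N9-C6 the spread of the class runs between a 10th-percentile N9-C6 length of 1.54 Å at the transition states of the class and a 90th-percentile N9-C6 length of 2.22 Å. For C4-O5 the count yields a median C4-O5 length of 1.83 Å and a 90th-percentile C4-O5 length of 2.16 Å. From such numbers a length can be proposed for our case while it is held out. For the bond to nitrogen, the class card's estimate of 1.98 Å for N9-C6 at the transition state, made without this reaction, came out 0.43 Å too long. For the bond to oxygen, the class card's estimate of 1.82 Å for C4-O5 at the transition state, made without this reaction, came out 0.37 Å too short. The optimised saddle point of this reaction has lengths of 1.55 Å for N9-C6 and 2.19 Å for C4-O5 at the transition state. Which of the two new bonds has come further there? That is a matter of bond orders, and the bond orders are of Wiberg's kind, in the IAO basis, at B3LYP-D3(BJ)/def2-SVP. By that measure, N9-C6 is further along than C4-O5 at the transition state. As for its place along the path, the transition state is central.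

Now the energies, and a convention is needed for them: energies are given in electronic energy at ωB97M-V/def2-TZVP//B3LYP-D3(BJ)/def2-SVP in the gas phase, unless something else is named, and a barrier is counted from the complex of the two partners. The anchor is a median barrier of the class of 41.6 kcal/mol in electronic energy above the complex of the two partners. Toward the upper end of the spread stands a 90th-percentile barrier of the class of 57.0 kcal/mol. A median belongs to no single member, so what does it say when our reaction is set aside and the rest are asked? Here the class card's estimate of 42.1 kcal/mol for the barrier in electronic energy above the complex of the two partners at ωB97M-V/def2-TZVP//B3LYP-D3(BJ)/def2-SVP in the gas phase, made without this reaction, came out 1.1 kcal/mol too high. How well does this way of estimating do across the set? The count over the set returns a mean absolute error of 10.0 kcal/mol for the card's own estimate of the barrier in electronic energy (the median of the other members), each member left out in turn. What remains is the reaction's own result. For the ring closure itself the calculation finds a barrier of 41.0 kcal/mol in electronic energy above the complex of the two partners at ωB97M-V/def2-TZVP//B3LYP-D3(BJ)/def2-SVP in the gas phase. And between the two ends of the path it finds a reaction energy of 2.4 kcal/mol in electronic energy between the minima at the two ends of the path at ωB97M-V/def2-TZVP//B3LYP-D3(BJ)/def2-SVP in the gas phase.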